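The bonds that have to be made and broken can be read from the labels of `O=[C:1]1[CH2:3][C:6](F)=[CH:2][C@@H:7](c2ccccc2)[O:4]1>>O=[C:1]=[O:4].F[C:6](=[CH2:3])/[CH:2]=[CH:7]/c1ccccc1`. C3-C1 breaks and C7-O4 breaks. C3-C6, C2-C7 and O4-C1 each rise to a double bond, and C6-C2 drops to a single bond. No two atoms that stand apart in the reactant end up joined by a new link: every change concerns a bond the reactant already has.

What is the reactant? It is a six-membered cyclic ester. Going round the ring from the carbonyl carbon C1, the atoms are the methylene carbon C3, then C6 with its fluorine, then C2, then C7 with its phenyl group and its hydrogen, and then the ring oxygen O4, which closes back on C1. The one carbon-carbon double bond of the ring is C6-C2. C7 is the stereocentre of the reactant as drawn.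

What leaves? C3-C1 and C7-O4 are the two ring bonds on either side of the pair C1 and O4, so breaking them cuts that pair out of the ring. C1 still bears the carbonyl oxygen, which carries no label, and with O4 doubly bonded to it the departing piece is carbon dioxide, `O=C=O`.

What remains? The four carbons C3, C6, C2 and C7 stay in one open chain, `[CH2:3]=[C:6](F)/[CH:2]=[CH:7]/c1ccccc1`, with the double bonds C3-C6 and C2-C7 joined through the single bond C6-C2. The fluorine stays on C6, an inner carbon of this diene beside the methylene end C3, and the phenyl group stays on C7 at the other end. The C2-C7 double bond is drawn trans, and C7 is no longer a stereocentre.

How high is the barrier to this loss of carbon dioxide?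

Each number in a solvent rests on single points at the gas-phase geometries, in electronic energy at B3LYP-D3(BJ)/def2-SVP, and is set against the gas phase; the barrier is counted from the minimum at the reactant end of the path; up to 0.5 kcal/mol counts as about the same. The calculation finds a barrier of 27.8 kcal/mol in the gas phase.

With the conductor-like model, acetonitrile lowers the barrier by 4.8 kcal/mol; toluene lowers it by 2.4 kcal/mol. With SMD, acetonitrile lowers the barrier by 3.6 kcal/mol; toluene lowers it by 1.7 kcal/mol. For acetonitrile SMD leaves the barrier 1.2 kcal/mol above the conductor-like model's, the larger of the two gaps between the models.

By charge is meant the IAO charge. The labelled atoms are the ring atoms of the reactant as drawn, C1, C3, C6, C2, C7 and O4: C3-C1 and C7-O4 break, C3-C6, C2-C7 and O4-C1 each rise to a double bond, and C6-C2 drops to a single bond. At the transition state the labelled atoms bear 0.21 e more charge, signs aside, than at the reactant end of the path. Of every 100 steps computed alike whose labelled atoms bear over 0.10 e more charge, signs aside, at the transition state, acetonitrile in the conductor-like model lowers the barrier in 64, leaves it about the same in 21 and raises it in 15: this step is one of the 64 with the lower barrier; in SMD acetonitrile lowers this step's barrier.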